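`C/[N:2]=[C:6](\C(F)(F)F)[O:1][c:7]1ccc(-c2ccoc2)cc1`

Taking C7-N2 and C7-O1 as the bonds in question, which of them has to be made, which has to be broken, and what stands at the atoms involved in `C/[N:2]=[C:6](\C(F)(F)F)[O:1][c:7]1ccc(-c2ccoc2)cc1>>C[N:2]([C:6](C(F)(F)F)=[O:1])[c:7]1ccc(-c2ccoc2)cc1`? The step drawn here, read from left to right, is a Chapman rearrangement.

The bond C7-N2 is new on the product side, and the bond C7-O1 is gone from it. C7 is a carbon of a benzene ring, and the carbon opposite C7 in that ring carries a furan ring, joined through a furan carbon one atom removed from the furan oxygen. The molecule on the left is an aryl imidate, in which O1 is a single-bonded oxygen between C6 and C7 and N2 is joined to C6 by a double bond. The molecule on the right is a tertiary amide of trifluoroacetic acid and an isomer of the left one, in which O1 stands on C6 alone. O1-C6 rises to a double bond, and C6-N2 drops to a single bond. C6 bears a trifluoromethyl group and N2 bears a methyl group. On the product side N2 has three bonds to carbon, one of them to the benzene ring through C7. Neither molecule carries a formal charge.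

A reaction energy here is the product side's energy less the reactant side's, taken between the reactant and the product, each at its lowest located minimum; in this class one molecule becomes another; the geometries, the harmonic frequencies and the energies all come from one level, B3LYP-D3(BJ)/def2-SVP in the gas phase. This step has an electronic reaction energy of -21.8 kcal/mol; with zero-point energy it stands at -21.4 kcal/mol: a correction of +0.4 kcal/mol. Every vibration keeps some energy even at absolute zero, its zero-point energy; no molecule is gained or lost here, so the correction reflects stiffer or softer vibrations, not more or fewer of them. Over 14,077 computed steps of every class in which one molecule becomes another (up to 26 non-hydrogen atoms), the middle one of the corrections is 0.0 kcal/mol; four in five stay between -0.9 kcal/mol and +1.8 kcal/mol; for any such step of a class not counted here the electronic reaction energy stands as the estimate; margin 1.8 kcal/mol. +0.6 kcal/mol is the median correction of 151 counted steps of this one class; four in five of them lie from +0.3 kcal/mol to +0.8 kcal/mol; the step told here stands inside that range. To estimate the reaction energy with zero-point energy of a further step of this class, add 0.6 kcal/mol to its electronic reaction energy and allow 0.3 kcal/mol (how far that range reaches from its median); neither margin says how accurate a reaction energy is at this level: each measures the spread of the correction. Here the rule by the count of molecules leaves -21.8 kcal/mol as it stands, and the calculation gives -21.4 kcal/mol: a gap of 0.4 kcal/mol, inside that rule's margin of 1.8 kcal/mol. The class's rule on this step: -21.8 kcal/mol plus 0.6 kcal/mol gives -21.2 kcal/mol, 0.2 kcal/mol from the computed -21.4 kcal/mol, inside the class's margin of 0.3 kcal/mol; the nearer estimate is the class's.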